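The ring of atoms in which the bonds change draws on both molecules of this reaction: `C[CH:4]=[CH2:5].CC(O)(O)[CH2:8][CH3:7]>>C[CH2:4][CH3:5].CC(O)(O)[CH:8]=[CH2:7]`.

A class here gathers steps in which the same bonds change; in this step two carbon-hydrogen bonds form, two carbon-hydrogen bonds break, a carbon-carbon single bond becomes a double bond and a carbon-carbon double bond becomes a single bond; its fellow members are steps that start from two molecules, from a public data set, recomputed here. Of a structure only the changing bonds, and which of them have an atom in common, decide on membership; 10 non-hydrogen atoms is the largest member's size.

Which molecules meet? One is propene. Its double bond joins C4, which bears a methyl group and one hydrogen, to C5, a methylene end. The other is a saturated diol with a chain of four carbons. A carbon with two hydroxyl groups and a methyl group is bonded to C8, a methylene carbon that bears H8. C8 is bonded to C7, a methyl carbon that bears H7.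

Which atoms make up the ring? At the saddle point six atoms stand in it, in this sequence: C4, C5, H7, C7, C8 and H8, with H8 closing back on C4. Four of them are carbon and two are hydrogen; both oxygens lie outside the ring.

Which bonds change? C8-H8 breaks and C4-H8 forms. C7-H7 breaks and C5-H7 forms. C8-C7 rises to a double bond, and C4-C5 drops to a single bond.

What is new in the products? Propane carries the former H8 on C4 and the former H7 on C5. The diol now ends in a double bond, with one hydrogen on C8 and two on C7.

Measured from the separated molecules, the two barriers share one level, B3LYP-D3(BJ)/def2-SVP in the gas phase, which also gave geometries and harmonic frequencies; in this class two molecules meet at the saddle point. The zero-point energy is the vibrational energy left at absolute zero; the saddle point's share less the starting point's is added to the electronic barrier. The electronic barrier of this step, 41.1 kcal/mol, becomes 37.4 kcal/mol with zero-point energy: the correction amounts to -3.7 kcal/mol. 74 steps of the class are counted: their median correction is -3.3 kcal/mol, and four of five run from -4.0 kcal/mol to -2.7 kcal/mol; this step's correction lies inside that range. An estimate for a further step of the class: its electronic barrier with 3.3 kcal/mol taken off, give or take 0.7 kcal/mol; at least four counted steps in five bear that out. What the median correction gives here, 37.8 kcal/mol, misses the computed 37.4 kcal/mol by 0.4 kcal/mol: inside the margin. This step's electronic barrier is better taken from ωB97M-V/def2-TZVP, which on the same geometries gives 50.8 kcal/mol.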